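Read as drawn, `CC[C@:3]1(c2ccc(Br)cc2)[CH2:2][C:4](=O)[O:8]1>>CC[C:3](c1ccc(Br)cc1)=[O:8].O=[C:4]=[CH2:2]` carries an ethyl group and a para-bromophenyl group on C3, the carbon that also holds the ring oxygen O8 and the methylene carbon C2. The step drawn here, read from left to right, is a [2+2] cycloreversion of a beta-lactone to a ketene and a carbonyl compound. The reactant `CC[C@:3]1(c2ccc(Br)cc2)[CH2:2][C:4](=O)[O:8]1` is a four-membered lactone, closed by the carbonyl carbon C4, which is joined to C2 and O8 and bears an exocyclic oxygen. C3 is a stereocentre in this reactant, and C2, placed between C3 and C4, carries two hydrogens and no other group. Two bonds break, C2-C3 and O8-C4, and these two share no atom. C3-O8 rises to a double bond, and C3 becomes the carbonyl carbon of the aryl ethyl ketone `CCC(=O)c1ccc(Br)cc1`, where it is no longer a stereocentre and the bromine stands para to the carbonyl group. C2-C4 rises to a double bond in the ketene `[CH2:2]=[C:4]=O`, whose C4 is also doubly bonded to the oxygen that was exocyclic in the lactone. The structures are the gas-phase ones throughout, and a solvent model is laid on them in single-point calculations; each barrier stands above the reactant at its lowest located minimum; barriers are told in electronic energy, at B3LYP-D3(BJ)/def2-SVP. This step's barrier stands at 47.8 kcal/mol in a conductor-like polarizable continuum model of acetonitrile and at 48.3 kcal/mol in the SMD (solvation model based on density) continuum model of acetonitrile: a change of +0.5 kcal/mol. Among the steps counted for the class, 167 in all, the median shift of the barrier is +0.5 kcal/mol; eight of ten lie between +0.3 kcal/mol and +0.8 kcal/mol; this step belongs to those counted and lies within that span. When a further step of the class is taken up, add 0.5 kcal/mol to the value in the conductor-like model of acetonitrile, and the result estimates that step's barrier in the SMD model of acetonitrile, in most cases within 0.3 kcal/mol, the span's greatest distance from the median; the margin tells how well the one model's barrier can stand in for the other's, nothing on either model's accuracy; with 0.3 kcal/mol of margin on 0.5 kcal/mol, eight cases of ten share the sign of the shift, while its size runs from +0.3 kcal/mol to +0.8 kcal/mol. Put to this step, the rule gives 47.8 kcal/mol plus 0.5 kcal/mol, or 48.3 kcal/mol: to the tenth the barrier computed in the SMD model of acetonitrile; with nothing added the gap would be 0.5 kcal/mol.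

How often such an estimate holds was counted on some computed cases of the class; for further cases it may hold less often.

On the same geometries the more reliable ωB97M-V/def2-TZVP puts this step's gas-phase barrier 7.0 kcal/mol higher than B3LYP-D3(BJ)/def2-SVP does.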